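Reading the drawing of this step, `CC(N)(N)[CH3:9].N[CH:7]=[O:3]>>CC(N)(N)[CH2:9][CH:7](N)[OH:3]`, I start with the groups on or next to the reacting atoms. The steps of its class are taken from two public data sets and computed anew: those in which the same pattern of bonds between the same elements forms, breaks and changes in order.

One partner is the diamine `CC(N)(N)[CH3:9]`: a central carbon that carries two amino groups and two methyl groups. C9 is the carbon of one of those methyl groups, and H9 is one of its three hydrogens. So the reacting carbon has no nitrogen of its own; the two amino groups stand on its neighbour, one atom away. The other methyl group stands on that same neighbour and takes no part in the change.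

The other partner is formamide `N[CH:7]=[O:3]`. C7 is its carbonyl carbon, and as drawn it bears three things: the double bond to O3, one amino group and one hydrogen. O3 is bonded to C7 alone and has no hydrogen.

Now the change. H9 passes from C9 to O3 in the same step that joins C9 to C7. The C9-H9 bond breaks, O3-H9 forms as a new bond, C7-C9 forms as a new bond, and C7-O3 drops to a single bond. At the saddle point the reacting atoms form a ring of four atoms: C9, H9, O3 and C7, in that order around the ring. The amino groups on both partners and the hydrogen on C7 stay as drawn.

The product is `CC(N)(N)[CH2:9][CH:7](N)[OH:3]`. Its new link is C7-C9: C9 is now a methylene group on the diamine carbon, and C7 bears a hydroxyl group, its amino group and its hydrogen.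

Barriers from the separated molecules, in electronic energy, in the gas phase, on geometries optimised at B3LYP-D3(BJ)/def2-SVP. This step's barrier is 75.6 kcal/mol at B3LYP/def2-SVP and 70.1 kcal/mol at B3LYP-D3(BJ)/def2-SVP: it moves by -5.5 kcal/mol. Over 89 steps of the class, computed alike, that change has a median of -4.8 kcal/mol; its middle eight tenths run from -6.6 kcal/mol to -3.8 kcal/mol: this step lies inside that span. For a next step of this class computed alike: add the class's median to the barrier at B3LYP/def2-SVP and allow for 1.8 kcal/mol: in eight of ten or more of these steps the sum lay that near the barrier at B3LYP-D3(BJ)/def2-SVP. For this step too the sum came within the allowance: 70.8 kcal/mol, 0.7 kcal/mol from its barrier at B3LYP-D3(BJ)/def2-SVP; with nothing added the two barriers lie 5.5 kcal/mol apart; this step is itself among the 89 steps counted.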